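Question: how does the ring of `C[C:1]1=[N:3][O:9][NH:6][CH2:5]1` come apart into `C=N` and `C[C-]=[N+]=O`, how high is the barrier, and what does the transition state look like?

The forecaster thought at once of a cycloaddition run backwards. The drawn ring has five atoms, C1, N3, O9, N6 and C5. Two of its bonds go: C5-C1 breaks and N6-O9 breaks. The two-atom fragment made of C5 and N6 leaves as the imine, and the three-atom fragment made of C1, N3 and O9 leaves with its methyl group on C1.

The forecaster reasoned that the bond between nitrogen and oxygen joins two electronegative atoms whose lone pairs repel one another. It should therefore be weak and should be the more stretched of the two at the saddle point. The forecaster judged the carbon-carbon bond to be the stronger one, so that its stretch would be the smaller of the two. The forecaster argued that trading two sigma bonds of a ring for two unsaturated fragments would cost energy. From that cost it inferred a transition state that would be late. For the barrier, the forecaster assumed that the forward cycloaddition would release a lot of energy over a small barrier of its own, so that the reverse should be expensive. It thought that the weak nitrogen-oxygen bond and the less favourable regiochemistry of this ring would take something off that price.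

Now the geometry. In the starting ring the optimised structure has C5-C1 at 1.52 Å at the reactant end of the path and N6-O9 at 1.46 Å. At the saddle point the reacting atoms form a ring of five atoms, and the carbon-carbon contact appears as C5-C1 at 1.98 Å at the transition state. The forecast of 2.15 Å for C5-C1 came out 0.17 Å too long. The nitrogen-oxygen contact is found as N6-O9 at 2.26 Å. On this distance, the forecast of 2.30 Å for N6-O9 came out 0.04 Å too long, which counts as a hit.

The lengths alone leave open how much bonding remains. For what follows, the charges are IAO charges and the bond orders are of Wiberg's kind, in the IAO basis. The calculation gives a bond order of 0.43 for C5-C1 at the transition state and a bond order of 0.27 for N6-O9. Within the two departing fragments there are a bond order of 1.61 for C5-N6 and a bond order of 2.02 for C1-N3. Counted as progress, C5-C1 stands at 56% of its change in bond order, and N6-O9 stands at 72% of its change in bond order. On average the two breaking bonds stand at 64% of their change in bond order. As to where the saddle point lies, the blind forecast that the transition state would be late holds: this is a late transition state. Along the path the bonds change in one stage.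

The energy is the remaining question. A word on conventions: the level is B3LYP-D3(BJ)/def2-SVP in the gas phase and the energies are given in electronic energy, unless something else is named; a barrier is counted from the minimum at the reactant end of the path. Between ring and fragments the computed path has a reaction energy in electronic energy between the minima at the two ends of the path at B3LYP-D3(BJ)/def2-SVP in the gas phase that comes to 5.7 kcal/mol. The climb to the saddle point is a barrier in electronic energy above the minimum at the reactant end of the path at B3LYP-D3(BJ)/def2-SVP in the gas phase that comes to 27.4 kcal/mol. The blind forecast of 38.0 kcal/mol for the barrier in electronic energy above the minimum at the reactant end of the path at B3LYP-D3(BJ)/def2-SVP in the gas phase came out 10.6 kcal/mol too high. B3LYP-D3(BJ)/def2-SVP puts this step's barrier too low: on the same geometries ωB97M-V/def2-TZVP gives 38.5 kcal/mol.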